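`Fc1cc(F)cc([CH2:4][OH:1])c1.CC/[CH:8]=[N:7]/C`

Let me start with what is drawn. C4 carries the hydroxyl oxygen O1, the hydrogen H4 and an aryl ring. That ring bears two fluorines, each meta to the ring carbon that holds C4. O1 carries H1. The imine carbon C8 carries an ethyl group, and N7 carries a methyl group.

I write the step down: `Fc1cc(F)cc([CH2:4][OH:1])c1.CC/[CH:8]=[N:7]/C>>Fc1cc(F)cc([CH:4]=[O:1])c1.CC[CH2:8][NH:7]C`.

As drawn, from left to right, this step is an uncatalysed transfer of two hydrogens from an alcohol to an imine.

I read the bonds off the drawing. H4-C4 breaks and O1-H1 breaks. H4-C8 forms and H1-N7 forms. C4-O1 rises to a double bond, and C8-N7 drops to a single bond.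

How hard should this be? The forecaster pictured a compact cyclic transfer with H1 going to N7 as a proton and H4 going to C8 like a hydride. The forecaster reasoned that only the organic partners would polarise the bonds. It thought the aryl ring would help the carbon losing hydride, and it thought the two fluorines would partly cancel that help. The forecaster judged the imine plain and unactivated. It reasoned that the cyclic geometry would demand heavy bond reorganisation.

The forecaster also weighed the two ends. It reasoned that taking hydrogen from the alcohol would cost roughly what adding it to the imine returned. It thought the new carbon-oxygen double bond would tip the balance, and it expected the step to run downhill.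

Now I need a number. Here the level is ωB97M-V/def2-TZVP//B3LYP-D3(BJ)/def2-SVP in the gas phase, energies are told in electronic energy and a barrier is measured from the separated molecules, save where something else is named. The calculation gives a 26.0 kcal/mol barrier at ωB97M-V/def2-TZVP//B3LYP-D3(BJ)/def2-SVP in the gas phase, in electronic energy, above the separated molecules. The blind forecast of 37.0 kcal/mol for the barrier in electronic energy above the separated molecules at ωB97M-V/def2-TZVP//B3LYP-D3(BJ)/def2-SVP in the gas phase was 11.0 kcal/mol too high.

I go on to the next kind of energy. With zero-point energy I reach a 24.1 kcal/mol barrier at ωB97M-V/def2-TZVP//B3LYP-D3(BJ)/def2-SVP in the gas phase, in electronic energy with zero-point energy, above the separated molecules.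

The enthalpy of activation is the heat content of the saddle point minus that of the separated molecules, with vibrational and thermal terms counted in. Enthalpy stands at a 23.6 kcal/mol barrier at ωB97M-V/def2-TZVP//B3LYP-D3(BJ)/def2-SVP in the gas phase, in enthalpy, above the separated molecules.

The harmonic treatment yields a 36.5 kcal/mol barrier at ωB97M-V/def2-TZVP//B3LYP-D3(BJ)/def2-SVP in the gas phase, in free energy (harmonic, 1 atm), above the separated molecules. Treating the low modes after Grimme brings me to a 37.7 kcal/mol barrier at ωB97M-V/def2-TZVP//B3LYP-D3(BJ)/def2-SVP in the gas phase, in free energy (low modes after Grimme, 1 atm), above the separated molecules.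

The standard state is the remaining switch. The harmonic treatment now yields a 34.6 kcal/mol barrier at ωB97M-V/def2-TZVP//B3LYP-D3(BJ)/def2-SVP in the gas phase, in free energy (harmonic, 1 M), above the separated molecules. The low modes after Grimme now yield a 35.8 kcal/mol barrier at ωB97M-V/def2-TZVP//B3LYP-D3(BJ)/def2-SVP in the gas phase, in free energy (low modes after Grimme, 1 M), above the separated molecules.

Now I ask where the step leads. The two minima show a reaction energy of 1.8 kcal/mol at ωB97M-V/def2-TZVP//B3LYP-D3(BJ)/def2-SVP in the gas phase, in electronic energy, between the minima at the two ends of the path. The same minima show a reaction energy of 1.9 kcal/mol at B3LYP-D3(BJ)/def2-SVP in the gas phase, in electronic energy, between the minima at the two ends of the path. The separate molecules show a reaction energy of -4.4 kcal/mol at ωB97M-V/def2-TZVP//B3LYP-D3(BJ)/def2-SVP in the gas phase, in electronic energy, between the separate, relaxed molecules of the two sides. The blind forecast of -5.0 kcal/mol for the reaction energy in electronic energy between the separate, relaxed molecules of the two sides at ωB97M-V/def2-TZVP//B3LYP-D3(BJ)/def2-SVP in the gas phase was 0.6 kcal/mol too low, which counts as a hit.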